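`O/[N:8]=[NH+:4]/[C-:7]=[CH2:3]`

To the forecaster, the step was an intramolecular proton transfer. The forecaster reasoned that the negative charge drawn on C7 would be shared with N8, and that N8 would therefore behave as a strong base. It reasoned that taking the hydrogen from the terminal carbon and placing it on N8 would turn a charge-separated species into a neutral one. The forecaster pictured the migrating hydrogen inside a ring of five atoms, a geometry that it expected to be comfortable for a hydrogen shift.

Two considerations entered the forecaster's estimate of the barrier. The forecaster argued that a vinylic carbon-hydrogen bond should be a poor proton donor and costly to break. The forecaster also argued that the loss of charge separation should release energy, so that the barrier would be kept down. On the geometry, the forecaster thought that an energy-releasing step should not have a late transition state. It reasoned too that the stiff carbon-hydrogen bond would have to stretch considerably before the new bond could take hold. The forecaster concluded that the transition state would be central, and it expected the breaking bond to be somewhat the shorter of the two partial bonds.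

The drawn structures fix the bookkeeping. The reactant is `O/[N:8]=[NH+:4]/[C-:7]=[CH2:3]`, with a formal negative charge on C7 and a formal positive charge on N4. The product is `O[NH:8][NH:4][C:7]#[CH:3]`, which carries no formal charges. C3-H3 breaks and N8-H3 forms. In the drawing the double bond between N8 and N4 becomes single, and the double bond between C7 and C3 becomes triple. The reacting atoms C3, C7, N4, N8 and H3 make up a ring of five atoms at the transition state.

The position of the hydrogen comes next. The calculation gives 1.42 Å for C3-H3 and 1.39 Å for N8-H3 at the transition state. A word on the quantities that describe the bonding: the charges are IAO charges and the bond orders are of Wiberg's kind, in the IAO basis, at B3LYP-D3(BJ)/def2-SVP on the data set's geometries. At the saddle point the calculation finds C3-H3 with a bond order of 0.45 at the transition state and N8-H3 with a bond order of 0.48. On how far each has come: C3-H3 has made 52% of its change in bond order, and N8-H3 has made 51% of its change in bond order. At the transition state, C3-H3 and N8-H3 are about equally far along. Two of the skeletal bonds of the ring appear as C7-C3 with a bond order of 2.17 at the transition state and N8-N4 with a bond order of 1.07. The charges on the three atoms of the transfer are given as C3 with a charge of -0.28 e, H3 with a charge of 0.16 e and N8 with a charge of -0.11 e.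

The remaining question is how high the saddle point stands, and for that a convention is needed: unless something else is named, an energy here is an electronic energy at B3LYP-D3/TZVP in the gas phase, and a barrier is counted from the reactant as the data set optimised it on its own. Bond orders and charges are ours, at B3LYP-D3(BJ)/def2-SVP on the geometries of the RGD1 data set; the energies are that set's own, at B3LYP-D3/TZVP; the set assigned the saddle point to this reaction with a trained classifier, and it reports no path followed from it at a DFT level. The data set lists this step in the opposite direction: the side told here as the reactant is the one that it lists as the product, and the barrier told here is counted from the data set's own energies of the saddle point and of that side. The calculation gives a barrier in electronic energy at B3LYP-D3/TZVP in the gas phase (above the reactant as the data set optimised it on its own) that comes to 41.1 kcal/mol. For the balance between the two sides it gives a reaction energy of -13.2 kcal/mol in electronic energy at B3LYP-D3/TZVP in the gas phase (between the molecules of the two sides, each as the data set optimised it on its own). The way back has a reverse barrier in electronic energy at B3LYP-D3/TZVP in the gas phase (above the product as the data set optimised it on its own) that comes to 54.3 kcal/mol.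

The verdicts can now be taken item by item. On the height of the saddle point: the blind forecast of 23.0 kcal/mol for the barrier in electronic energy at B3LYP-D3/TZVP in the gas phase (above the reactant as the data set optimised it on its own) was 18.1 kcal/mol too low. On the breaking bond: the blind forecast of 1.32 Å for C3-H3 at the transition state was 0.10 Å too short, which counts as a hit. On the forming bond: the forecast of 1.38 Å for N8-H3 was 0.01 Å too short, which counts as a hit. On the character of the saddle point: the blind forecast that the transition state would be central holds: the saddle point is central.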